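The question is how far along its path the saddle point of this step lies, and where that places it among the steps of its class.

At the reactant end of the path, before any bond has started to change, the reaction stands as drawn: `C/[C:1](=[CH:4]/[C:8](c1ccoc1)=[O:6])[O:7][CH:2]=O>>C[C:1](/[CH:4]=[C:8](/c1ccoc1)[O:6][CH:2]=O)=[O:7]`. As drawn, from left to right, this step is a 1,5-shift of an acyl group between the two oxygens of an enol ester of a 1,3-dicarbonyl compound.

The reactant, `C/[C:1](=[CH:4]/[C:8](=[O:6])c1ccoc1)[O:7][CH:2]=O`, is a formate ester of an enol. It holds a formyl group on O7, and O7 in turn is bonded to C1 of a carbon-carbon double bond. C1 carries a methyl group, C4 carries one hydrogen, and C8 is the carbonyl carbon of a ketone whose oxygen is O6. C8 also carries a furan ring, attached through a ring carbon that is not adjacent to the ring oxygen. C2, the carbon of the formyl group, bears one hydrogen and a doubly bonded oxygen, and it keeps both in the product.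

The five atoms O7, C1, C4, C8 and O6 form an open chain with an oxygen at each end. C2 is bonded to O7 at one end, and the step carries it across to O6 at the other end. The new bond O6-C2 forms, and O7-C2 breaks; both bonds are made or lost at the same carbon, C2. Four further bonds of the chain change order in the same step. C8-C4 rises to a double bond. C1-O7 rises to a double bond. O6-C8 drops to a single bond. C4-C1 drops to a single bond. The reactant has the two double bonds of the chain at C4-C1 and O6-C8, and the product has them at C8-C4 and C1-O7.

The product, `C[C:1](=[O:7])/[CH:4]=[C:8](\[O:6][CH:2]=O)c1ccoc1`, is again a formate ester of an enol, now with the formyl group on O6. O6 is bonded to C8, which keeps the furan ring and is now a carbon of the carbon-carbon double bond. C4 still carries its hydrogen. C1 has become the carbonyl carbon of a methyl ketone, with O7 as its oxygen. Reactant and product are isomers and two different compounds: in the reactant the formyl group stands on the oxygen at the methyl end of the chain, in the product on the oxygen at the furan end.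

Counted from the minimum at the reactant end of the path, the energies are electronic, at B3LYP-D3(BJ)/def2-SVP in the gas phase; how far a bond has come is measured by the share made of its change in Wiberg bond order from end to end of the path. This step's barrier is 10.1 kcal/mol and its reaction energy -0.3 kcal/mol. The saddle point has O6-C2 at 1.67 Å (bond order 0.54) and O7-C2 at 1.68 Å (bond order 0.54). On the mean the two forming and breaking bonds have come 50% of their way at the saddle point; the 73 steps of its class computed alike show a median of 50%, eight of ten between 49% and 51%: this step lies at that median. These steps split at their median reaction energy, +0.3 kcal/mol: the half with the lower reaction energies has its saddle points at a median of 50%, the other half at 51%: within a point of each other: in this class the two halves do not part; this step is of the half with the lower reaction energies. Three classes, computed alike and ordered by their median reaction energies, each with that median and, behind it, the median of how far the bonds have come at its saddle points: 145 steps of the kind a 1,3-dipolar cycloaddition of an azide to an alkyne: -66.6 kcal/mol, 22%; 43 steps of the kind a retro-Diels-Alder loss of an alkene from a bicyclooctadiene to an arene: -10.3 kcal/mol, 50%; this step's own class, 73 steps: +0.3 kcal/mol, 50%. Eight of ten or more of the steps of this step's class keep within one point of its median; allow for as much on a next step of the class.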